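A: A first glance at the drawn structures settles on silicon and oxygen: `Cc1ccc([SiH2:6][C:2](C)=[O:8])cc1>>Cc1ccc([SiH2:6][O:8][C:2]C)cc1`. The step drawn here, read from left to right, is a 1,2-shift of silicon from carbon to oxygen in an acylsilane.

B: Read the drawing for me, then. What is attached to what?

A: On the left, Si6 carries two hydrogens, the aryl group with its methyl substituent, and C2. C2 carries a methyl group and is double-bonded to O8. On the right, Si6 sits on O8, and C2 has its methyl group and O8 as its two neighbours. Si6-O8 forms, Si6-C2 breaks and C2-O8 drops to a single bond.

B: Which atoms carry the change?

A: Three atoms: Si6, C2 and O8. In the drawing the aryl group and the methyl group on C2 keep their bonds. C2 goes from three neighbours to two, and O8 goes from one neighbour to two.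

B: What would someone with only that drawing make of it?

A: The forecaster reasoned that the strong affinity of silicon for oxygen would drive the move. The forecaster judged that the price would be the loss of the carbonyl double bond and the creation of a divalent carbon.

B: Which way should the energy go, then?

A: The forecaster concluded that the step should be clearly uphill because a divalent carbon would be generated. The forecaster argued that the barrier must sit above the endpoint of such a step. From these considerations the forecaster guessed a figure for that barrier.

B: And what should the transition state look like?

A: The forecaster reasoned that an endothermic step should have a transition state resembling the product. The forecaster concluded that the transition state would be late. The forecaster expected Si6-C2 to be stretched well beyond its normal length at that point. The forecaster expected Si6-O8 to be fairly well developed there, with a length approaching its value in the product.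

B: Then to the calculation. How does the energy of the step look?

A: Barriers are counted from the reactant at its lowest located minimum; unless something else is named they are given in enthalpy, in the gas phase, at ωB97M-V/def2-TZVP//B3LYP-D3(BJ)/def2-SVP. For the step as a whole the calculation has a 25.4 kcal/mol reaction energy in enthalpy between the separate, relaxed molecules of the two sides at ωB97M-V/def2-TZVP//B3LYP-D3(BJ)/def2-SVP in the gas phase.

B: And the top of the climb?

A: Next comes a barrier in enthalpy above the reactant at its lowest located minimum at ωB97M-V/def2-TZVP//B3LYP-D3(BJ)/def2-SVP in the gas phase that comes to 26.2 kcal/mol. The blind forecast of 33.0 kcal/mol for the barrier in enthalpy above the reactant at its lowest located minimum at ωB97M-V/def2-TZVP//B3LYP-D3(BJ)/def2-SVP in the gas phase came out 6.8 kcal/mol too high.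

B: Now the bonds, one at a time. What of the one that breaks?

A: In the calculation we find Si6-C2 at 1.95 Å at the reactant end of the path and Si6-C2 at 2.09 Å at the transition state. The forecast of 2.30 Å for Si6-C2 came out 0.21 Å too long.

B: And the one that forms?

A: The optimised structures have Si6-O8 at 1.74 Å at the product end of the path and Si6-O8 at 1.82 Å at the transition state. The forecast of 1.92 Å for Si6-O8 came out 0.10 Å too long, which counts as a hit.

B: Those are distances. Where does the charge sit along the way?

A: By bond order is meant the Wiberg bond order in the IAO basis, by charge the IAO charge, at B3LYP-D3(BJ)/def2-SVP. For silicon the path holds Si6 with a charge of 0.69 e at the reactant end of the path and Si6 with a charge of 0.94 e at the transition state. For the carbon it holds C2 with a charge of 0.15 e at the reactant end of the path and C2 with a charge of 0.05 e at the transition state. For the oxygen it holds O8 with a charge of -0.37 e at the reactant end of the path and O8 with a charge of -0.46 e at the transition state.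

B: How far have the bonds themselves come?

A: The transition state has a bond order of 0.47 for Si6-O8 and a bond order of 0.42 for Si6-C2, beside a bond order of 1.57 for C2-O8. Si6-O8 has made 69% of its change in bond order, and Si6-C2 has made 56% of its change in bond order.

B: And the step seen as a whole?

A: The two forming and breaking bonds have made 62% of their change in bond order on average, with a synchronicity of 0.90 at the transition state. The blind forecast that the transition state would be late holds: the transition state is late.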